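Groups at the reacting atoms, as drawn: `FC(F)(F)[C:7]#[N+:3][S-:4]` has a trifluoromethyl group on C7, and `CO[C@@H](C)[CH:6]=[O:5]` has a hydrogen on C6 and, next door, a stereocentre carrying a methoxy group and a methyl group. The full step: `FC(F)(F)[C:7]#[N+:3][S-:4].CO[C@@H](C)[CH:6]=[O:5]>>CO[C@@H](C)[C@H:6]1[S:4][N:3]=[C:7](C(F)(F)F)[O:5]1`. The step drawn here, read from left to right, is a 1,3-dipolar cycloaddition of a nitrile sulfide to a carbonyl group.

Left side first. The nitrile sulfide is an unbranched chain: C7 is triple-bonded to N3, N3 bears a formal plus charge, and S4 sits at the end with a formal minus charge. Its partner is an aldehyde, with C6 double-bonded to O5. Right side: `CO[C@@H](C)[C@@H:6]1[O:5][C:7](C(F)(F)F)=[N:3][S:4]1` is one neutral molecule, a five-membered ring holding two carbons, one nitrogen, one oxygen and one sulfur. Two new bonds close that ring, C7-O5 and S4-C6. O5-C6 drops to a single bond, and C7-N3, triple on the left, is drawn double on the right. Both formal charges are gone. C6 ends up with four different neighbours: hydrogen, O5, S4 and the carbon bearing the methoxy group. It is a new stereocentre as drawn. C7 has three neighbours on the right: O5, N3 and the carbon of the trifluoromethyl group.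

Both levels are run on one set of geometries, from B3LYP-D3(BJ)/def2-SVP; each reaction energy is taken between the separate, relaxed molecules of the two sides; all energies are electronic energies in the gas phase. This step's reaction energy reads -41.4 kcal/mol at B3LYP-D3(BJ)/def2-SVP and -50.7 kcal/mol at ωB97M-V/def2-TZVP; that is a shift of -9.3 kcal/mol. Among the 63 steps counted for this class, the same change of level shifts the reaction energy by -8.3 kcal/mol in the median, by -10.0 kcal/mol to -6.9 kcal/mol in eight of ten; among those counted, this step lies inside that span. For a further step of this class, the estimate of the reaction energy at ωB97M-V/def2-TZVP is the value at B3LYP-D3(BJ)/def2-SVP less 8.3 kcal/mol; 1.7 kcal/mol is the margin, that span's farthest reach from its median; the margin is on the shift between the two levels alone, not on how accurate either level is. This step by the rule: -41.4 kcal/mol less 8.3 kcal/mol comes to -49.7 kcal/mol; the calculation at ωB97M-V/def2-TZVP has -50.7 kcal/mol; the difference, 1.0 kcal/mol, is inside the margin.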